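Notes on one step. What the forecaster could see: the structures, the bonds that change, the level, the medium and what was being asked. What it could not see: any number from the calculation. The step as drawn is `[H]/[N:7]=[C:5](\N)[C:6](C)=[C:4](C)C.[H][H]>>C[C:6]([CH:4](C)C)=[C:5](N)[NH2:7]`. Partner A is `[H][H]`, which bears Ha and Hb, and partner B is `[H]/[N:7]=[C:5](\N)[C:6](C)=[C:4](C)C`, which bears C4, C5, C6 and N7.

Reading partner B along its chain: N7 is doubly bonded to C5, and C5 carries an amino group and is joined to C6. C6 bears a methyl group and is doubly bonded to C4, and C4 bears two methyl groups. In the product, C4 carries Hb, N7 carries Ha, and C5 bears two amino groups. So C4-Hb and N7-Ha form while Hb-Ha breaks. C5-N7 drops to a single bond, C5-C6 rises to a double bond and C4-C6 drops to a single bond. At the transition state, Hb, Ha, N7, C5, C6 and C4 form a ring of six atoms.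

Now the forecast, kept short. The forecaster reasoned that the main cost would be breaking the very strong Hb-Ha bond. It reasoned that the two new bonds to hydrogen would still be long and would repay only part of that cost. It mistakenly thought that the amino group on C5 would push electron density toward C4, when that group in fact donates toward N7. The forecaster argued that the basic nitrogen N7 would polarize the hydrogen molecule. Ha should then arrive proton-like and Hb hydride-like. That push-pull effect should lower the barrier relative to a bare hydrocarbon diene. The two methyl groups on C4 should take back part of that gain. The forecaster weighed these effects and guessed a figure for the barrier. For the geometry, it expected Hb-Ha to be stretched but still unbroken. It expected the forming C4-Hb bond to be still long. Bond breaking and bond making should stand in balance at the transition state. The forecaster pictured a transition state neither early nor late.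

Then the geometry from the calculation, beginning with the molecule that gets torn apart. The hydrogen molecule shows an Hb-Ha distance of 0.77 Å at the reactant end of the path and an Hb-Ha distance of 0.96 Å at the transition state. The forecast of 1.00 Å for Hb-Ha came out 0.04 Å too long, which counts as a hit.

Over to the carbon end of the ring. On this side the path shows a C4-Hb distance of 1.10 Å at the product end of the path and a C4-Hb distance of 1.71 Å at the transition state. The forecast of 1.55 Å for C4-Hb came out 0.16 Å too short.

The nitrogen end completes the set, with an N7-Ha distance of 1.41 Å and an N7-Ha distance of 1.01 Å at the product end of the path.

Next, how far each bond has moved. The bond orders are of Wiberg's kind, in the IAO basis and the charges are IAO charges, at B3LYP-D3(BJ)/def2-SVP. The three bonds at the hydrogens carry a bond order of 0.29 for C4-Hb at the transition state, a bond order of 0.40 for N7-Ha and a bond order of 0.51 for Hb-Ha. The chain of partner B has a bond order of 1.45 for C5-N7, a bond order of 1.26 for C5-C6 and a bond order of 1.42 for C4-C6. C4-Hb has covered 31% of the way to its product bond order, and N7-Ha has covered 42% of the way to its product bond order. Hb-Ha has covered 48% of the way to its product bond order. On average the three forming and breaking bonds stand at 40% of their change in bond order, with a synchronicity of 0.89 at the transition state. The path runs in one stage. The blind forecast that the transition state would be central holds: this is a central transition state.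

Energies come last in these notes. Energies are given in electronic energy at M06-2X/def2-TZVP//B3LYP-D3(BJ)/def2-SVP in the gas phase, unless something else is named, and a barrier is counted from the complex of the two partners. Both molecules must be bent out of shape to reach the saddle point, and the bill is split like this: the electronic distortion energy of partner B at B3LYP-D3(BJ)/def2-SVP in the gas phase, 23.3 kcal/mol, is larger than that of partner A, 11.0 kcal/mol. Against that bill stands an electronic interaction energy of -5.9 kcal/mol between the two distorted partners at the transition state at B3LYP-D3(BJ)/def2-SVP in the gas phase. For the step as a whole, the calculation has a reaction energy in electronic energy between the minima at the two ends of the path at M06-2X/def2-TZVP//B3LYP-D3(BJ)/def2-SVP in the gas phase that comes to -25.9 kcal/mol.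

Two barrier figures remain to write down. The cheaper level of the pair offers a barrier in electronic energy above the separated molecules at B3LYP-D3(BJ)/def2-SVP in the gas phase that comes to 28.3 kcal/mol. The reference figure for this step is a barrier in electronic energy above the complex of the two partners at M06-2X/def2-TZVP//B3LYP-D3(BJ)/def2-SVP in the gas phase that comes to 35.9 kcal/mol. The blind forecast of 36.0 kcal/mol for the barrier in electronic energy above the complex of the two partners at M06-2X/def2-TZVP//B3LYP-D3(BJ)/def2-SVP in the gas phase came out 0.1 kcal/mol too high, which counts as a hit.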